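The reaction is drawn as `c1coc([N+:8]#[C-:11])n1.C[c:7]1[n:2][n:1][c:9](C)[n:4][n:10]1>>C[C@@:7]12/[C:11](=[N:8]\c3ncco3)[C@@:9](C)([N:1]=[N:2]1)[N:4]=[N:10]2`. The ring carbons C7 and C9 each carry a methyl group, and N8 next to the terminal carbon C11 carries the oxazolyl group. The step drawn here, read from left to right, is a [4+1] cycloaddition of an isocyanide to a 1,2,4,5-tetrazine. The bonds C11-C7 and C11-C9 form, so C11 ends up as a bridge between the two former ring carbons. In the product C11 is drawn with a double bond to N8, and N1-N2 and N4-N10 are drawn as double bonds.

The forecaster reasoned that four ring nitrogen atoms would make the ring strongly electron-poor and easy to disrupt. It expected the methyl groups on C7 and C9 to hinder the approach of C11. The oxazolyl group was thought to make C11 a poorer nucleophile, and that too should push the barrier up. The forecaster expected a large gain from the two new carbon-carbon bonds. It expected three costs to offset that gain: a triple bond reduced to a double bond, a disrupted ring and a bridged framework. It reasoned that the balance should be downhill.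

Energies are given in electronic energy at ωB97M-V/def2-TZVP//B3LYP-D3(BJ)/def2-SVP in the gas phase, unless something else is named, and a barrier is counted from the separated molecules. The calculation gives a barrier of 18.6 kcal/mol in electronic energy above the separated molecules at ωB97M-V/def2-TZVP//B3LYP-D3(BJ)/def2-SVP in the gas phase. The blind forecast of 22.0 kcal/mol for the barrier in electronic energy above the separated molecules at ωB97M-V/def2-TZVP//B3LYP-D3(BJ)/def2-SVP in the gas phase lies 3.4 kcal/mol over the calculated value.

The same saddle point can be quoted in other kinds of energy. Next comes a barrier of 19.5 kcal/mol in electronic energy with zero-point energy above the separated molecules at ωB97M-V/def2-TZVP//B3LYP-D3(BJ)/def2-SVP in the gas phase. After that stands a barrier of 19.0 kcal/mol in enthalpy above the separated molecules at ωB97M-V/def2-TZVP//B3LYP-D3(BJ)/def2-SVP in the gas phase. The first free energy is a barrier of 31.0 kcal/mol in free energy (harmonic, 1 atm) above the separated molecules at ωB97M-V/def2-TZVP//B3LYP-D3(BJ)/def2-SVP in the gas phase. The other treatment of the low modes gives a barrier of 32.4 kcal/mol in free energy (low modes after Grimme, 1 atm) above the separated molecules at ωB97M-V/def2-TZVP//B3LYP-D3(BJ)/def2-SVP in the gas phase. The standard state of a free energy for dissolved molecules is a fixed reference concentration, here molar in place of a fixed gas pressure, to which each species is referred. On that footing the calculation has a barrier of 29.1 kcal/mol in free energy (harmonic, 1 M) above the separated molecules at ωB97M-V/def2-TZVP//B3LYP-D3(BJ)/def2-SVP in the gas phase. The low-mode variant then stands at a barrier of 30.5 kcal/mol in free energy (low modes after Grimme, 1 M) above the separated molecules at ωB97M-V/def2-TZVP//B3LYP-D3(BJ)/def2-SVP in the gas phase.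

The count may also start from the two partners once they have met. That zero yields a barrier of 24.5 kcal/mol in electronic energy above the complex of the two partners at ωB97M-V/def2-TZVP//B3LYP-D3(BJ)/def2-SVP in the gas phase. In free energy it yields a barrier of 24.9 kcal/mol in free energy (harmonic, 1 M) above the complex of the two partners at ωB97M-V/def2-TZVP//B3LYP-D3(BJ)/def2-SVP in the gas phase. The two zeros can also be set against each other directly. Counted from the complex of the two partners the barrier in electronic energy at B3LYP-D3(BJ)/def2-SVP in the gas phase is 8.5 kcal/mol higher than counted from the separated molecules. The depth of the complex is no sharp number here: in a double-zeta basis close partners borrow each other's basis functions, and that lowers both the complex and the transition state by a few kcal/mol against the separated molecules.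

The step has a reaction energy of -13.9 kcal/mol in electronic energy between the separate, relaxed molecules of the two sides at ωB97M-V/def2-TZVP//B3LYP-D3(BJ)/def2-SVP in the gas phase. On the overall balance, the blind forecast of -18.0 kcal/mol for the reaction energy in electronic energy between the separate, relaxed molecules of the two sides at ωB97M-V/def2-TZVP//B3LYP-D3(BJ)/def2-SVP in the gas phase lies 4.1 kcal/mol under the calculated value. The path has a reaction energy of -8.0 kcal/mol in electronic energy between the minima at the two ends of the path at ωB97M-V/def2-TZVP//B3LYP-D3(BJ)/def2-SVP in the gas phase. The same path has a reaction energy of -5.3 kcal/mol in electronic energy between the minima at the two ends of the path at B3LYP-D3(BJ)/def2-SVP in the gas phase.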